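`Fc1cccc([C:2]([CH:5]=[C:9]=[O:6])=[O:8])c1.CO[C:3]#[CH:1]`

Two bonds have to be made, O8-C3 and C9-C1, in the step drawn as `Fc1cccc([C:2]([CH:5]=[C:9]=[O:6])=[O:8])c1.CO[C:3]#[CH:1]>>CO[c:3]1[o:8][c:2](-c2cccc(F)c2)[cH:5][c:9](=[O:6])[cH:1]1`. The drawing marks no bond as broken outright, but a sceptic takes no arrow on trust, so read it atom by atom.

As drawn, from left to right, this step is a [4+2] cycloaddition of an alpha-oxoketene with an alkyne to a 4H-pyran-4-one.

In the alpha-oxoketene, C2 carries the fluorophenyl ring and is double-bonded to O8. A single bond joins C2 to C5, C5 is double-bonded to C9, and C9 is double-bonded to O6. In the alkyne, C3 carries the methoxy group, C1 carries a hydrogen, and a triple bond joins the two. The new bonds link O8 to C3 and C9 to C1. The product holds a six-membered ring with one oxygen in it.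

What does that demand of the bonds already there? O8-C2 drops to a single bond. C5-C9 drops to a single bond. C2-C5 rises to a double bond. C3-C1, triple in the alkyne, is drawn double in the ring. Two things stay open: where the transition state lies, and whether the bonds change together or one after the other.

First the terms of the count: what follows is electronic energy at B3LYP-D3(BJ)/def2-SVP in the gas phase wherever nothing else is named, with each barrier counted from the complex of the two partners. Bond orders are Wiberg bond orders in the IAO basis.

Where does the transition state lie? The transition state lies at 17% of the stretch of the path in which the bonds change. How high is it? The climb comes out as a 9.4 kcal/mol barrier in electronic energy above the complex of the two partners at B3LYP-D3(BJ)/def2-SVP in the gas phase. Beside it stands a 14.0 kcal/mol barrier in electronic energy above the complex of the two partners at ωB97M-V/def2-TZVP//B3LYP-D3(BJ)/def2-SVP in the gas phase.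

How far have the bond changes come there? Judged by how far the bond changes have come at the transition state, 14% on average (under 40% early, over 60% late), the transition state is early; the per cent of the stretch says where it lies on the way, which is another measure. And which of O8-C3 and C9-C1 stands further along? At the transition state, C9-C1 is further along than O8-C3.

A summary is no structure, so look at the atoms: what separates C9 from C1, and O8 from C3, further on? At 24% of the stretch of the path in which the bonds change the electronic energy at B3LYP-D3(BJ)/def2-SVP in the gas phase is 8.9 kcal/mol above the complex of the two partners, with O8-C3 at 2.62 Å (bond order 0.03), C9-C1 at 1.98 Å (0.42).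

Do the two bonds change together, or one after the other? Along the path O8-C3 lags behind C9-C1. At what point of the stretch does each bond reach its midpoint? C9-C1 is half changed at 31% of the stretch of the path in which the bonds change, and O8-C3 is half changed at 72% of that stretch.

And what stands between O8 and C3, and between C9 and C1, at the close of the stretch? At 100% of the stretch of the path in which the bonds change the electronic energy at B3LYP-D3(BJ)/def2-SVP in the gas phase is 46.7 kcal/mol below the complex of the two partners, with O8-C3 at 1.45 Å (bond order 0.98), C9-C1 at 1.47 Å (1.07). The point at 100% of that stretch is not the path's end: its energy stands 21.3 kcal/mol above the minimum at the product end of the path. The calculation gives a reaction energy in electronic energy between the minima at the two ends of the path at B3LYP-D3(BJ)/def2-SVP in the gas phase that comes to -68.0 kcal/mol.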